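Question: which bonds does the step `CC[N+:6](=[CH2:2])[O-:9].C[C:3]#[CH:8]>>CC[N:6]1[CH2:2][CH:8]=[C:3](C)[O:9]1` make, and between which labelled atoms?

On the nitrone `[CH2:2]=[N+:6]([O-:9])CC`, an ethyl group sits on N6, which carries the positive formal charge; its neighbours are the methylene end C2 and O9, which carries the negative formal charge. On the alkyne `[CH:8]#[C:3]C`, a methyl group sits on C3, and the terminal carbon C8 bears one hydrogen.

The step drawn here, read from left to right, is a 1,3-dipolar cycloaddition of a nitrone to an alkyne.

The product `CC[N:6]1[CH2:2][CH:8]=[C:3](C)[O:9]1` is a neutral ring of five atoms, running N6, C2, C8, C3, O9. Two bonds form: C2-C8 joins the methylene end to the terminal alkyne carbon, and O9-C3 joins the oxygen to the carbon that bears the methyl group. The double bond C2-N6 drops to a single bond. The triple bond C8-C3 drops to a double bond. Both formal charges of the nitrone are gone on the product side.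

By reaction energy is meant the difference between the separate, relaxed molecules of the two sides; the energies are electronic, in the gas phase; one set of geometries, optimised at B3LYP-D3(BJ)/def2-SVP, serves both levels. The reaction energy of this step is -50.6 kcal/mol at B3LYP-D3(BJ)/def2-SVP, -43.7 kcal/mol at B3LYP-D3(BJ)/def2-TZVP; that is a shift of +6.9 kcal/mol. Among the 416 steps counted for this class, the shift has its median at +7.6 kcal/mol; +6.4 kcal/mol to +8.9 kcal/mol holds eight of ten; this step is among those counted and lies inside that span. As to a further step of the class, the reaction energy at B3LYP-D3(BJ)/def2-TZVP is estimated as the one at B3LYP-D3(BJ)/def2-SVP plus 7.6 kcal/mol; 1.3 kcal/mol is the margin, that span's farthest reach from its median; the margin is on the shift between the two levels alone, not on how accurate either level is. Worked on this step, -50.6 kcal/mol plus 7.6 kcal/mol makes -43.0 kcal/mol; the calculation at B3LYP-D3(BJ)/def2-TZVP has -43.7 kcal/mol; the two values lie 0.7 kcal/mol apart, inside the margin.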